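On the left of `O=[S:9]1(=O)[CH2:10][CH:2]=[CH:8][C:7](c2ccc(F)cc2)=[CH:4][CH2:3]1>>O=[S:9]=O.Fc1ccc(/[C:7](=[CH:8]/[CH:2]=[CH2:10])[CH:4]=[CH2:3])cc1`, sulfur S9 carries two doubly bonded oxygens and has a methylene carbon on each side, C3 and C10. The step drawn here, read from left to right, is a cheletropic loss of sulfur dioxide from a 2,7-dihydrothiepine 1,1-dioxide to a hexa-1,3,5-triene whose middle double bond is cis along the chain. S9, C3 and C10 stand in a seven-membered ring of one sulfur and six carbons. Beyond C10 stands C2, which has one hydrogen and is double-bonded to C8, a carbon that also has one hydrogen. Beyond C3 stands C4, which has one hydrogen and is double-bonded to C7. C7 has no hydrogen; it bears a para-fluorophenyl group, and a single bond joins it to C8. This aryl-bearing carbon lies two bonds from C3 and three bonds from C10. Two bonds break, C10-S9 and C3-S9, and S9 leaves with both its oxygens as sulfur dioxide, `O=S=O`. C10-C2 rises to a double bond, C4-C3 rises to a double bond and C8-C7 rises to a double bond. C2-C8 drops to a single bond and C7-C4 drops to a single bond. C3 and C10 become the two methylene ends of the open chain `Fc1ccc(/[C:7](=[CH:8]/[CH:2]=[CH2:10])[CH:4]=[CH2:3])cc1`, and C7 and C8 carry its middle double bond, with the aryl group on C7. Each barrier stands above the reactant at its lowest located minimum; no structure was relaxed in a solvent model: each such model acts on the gas-phase geometries as they are; the level is B3LYP-D3(BJ)/def2-SVP throughout, and the kind of energy is electronic. From the gas phase to a conductor-like polarizable continuum model of toluene this step's barrier goes from 23.4 kcal/mol to 23.8 kcal/mol: the change of medium shifts the barrier by +0.4 kcal/mol. With 137 steps of this class counted, the barrier shifts by a median of +0.6 kcal/mol, in eight of ten steps by +0.1 kcal/mol to +0.8 kcal/mol; this step belongs to those counted and lies within that span. With a further step of the class in view, the barrier in the conductor-like model of toluene is estimated as the one in the gas phase plus 0.6 kcal/mol, in most cases within 0.5 kcal/mol, the farthest that the span runs from its median; the margin tells how well the one medium's barrier can stand in for the other's, nothing on the continuum model's accuracy; with 0.5 kcal/mol of margin on 0.6 kcal/mol, eight cases of ten share the sign of the shift, while its size runs from +0.1 kcal/mol to +0.8 kcal/mol. Taking this step as the case, 23.4 kcal/mol plus 0.6 kcal/mol is 24.0 kcal/mol; the barrier computed in the conductor-like model of toluene is 23.8 kcal/mol; the two lie 0.2 kcal/mol apart, inside the margin; with nothing added the gap would be 0.4 kcal/mol.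

How often such an estimate holds was counted on some computed cases of the class; for further cases it may hold less often.

B3LYP-D3(BJ)/def2-SVP puts this step's gas-phase barrier too low: on the same geometries ωB97M-V/def2-TZVP gives 40.2 kcal/mol.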